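What can be read off the drawing before any number is asked for? The hydrogen member is `[CH2:6]=[N+:3]=[N-:2].COC[C:5]#[CH:8]>>COC[C:5]1=[CH:8][N:2]=[N:3][CH2:6]1`. C6, the carbon end of `[CH2:6]=[N+:3]=[N-:2]`, bears two hydrogens. In the alkyne `[CH:8]#[C:5]COC`, C5 bears the methoxymethyl arm and C8 bears a hydrogen. C6-C5 and N2-C8 form, and a ring of five atoms closes in `COC[C:5]1=[CH:8][N:2]=[N:3][CH2:6]1`. The phenyl member starts from `[N-:2]=[N+:3]=[CH:6]c1ccccc1` and ends in `COC[C:5]1=[CH:8][N:2]=[N:3][C@H:6]1c1ccccc1`. One hydrogen on C6 has given way to a phenyl ring, and the change sits directly on an atom that takes on a new bond.

What should a phenyl ring do there? The forecaster reasoned that conjugation with the ring would raise the highest occupied orbital of the diazo compound and help the attack on the alkyne a little. It also reasoned that the same conjugation would stabilize the starting molecule. C6 should lose part of that conjugation at the transition state, at a cost in energy. The forecaster expected the ring to meet some repulsion from the arm on C5. The forecaster judged that these costs would outweigh the orbital benefit. The forecaster concluded that the hydrogen member would have the lower barrier, and it guessed a figure for the gap.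

Unless something else is named, barriers are counted from the separated molecules and given in electronic energy, in the gas phase, at ωB97M-V/def2-TZVP//B3LYP-D3(BJ)/def2-SVP. The blind forecast that the hydrogen member would have the lower barrier does not hold: the barrier in electronic energy above the separated molecules at ωB97M-V/def2-TZVP//B3LYP-D3(BJ)/def2-SVP in the gas phase for the phenyl member, 13.1 kcal/mol, is lower than that for the hydrogen member, 16.0 kcal/mol. How far apart do the two members stand? The barrier in electronic energy above the separated molecules at ωB97M-V/def2-TZVP//B3LYP-D3(BJ)/def2-SVP in the gas phase of the phenyl member lies 2.9 kcal/mol below that of the hydrogen member. The blind forecast of 2.0 kcal/mol for the gap by which the hydrogen member would lie below the other, both barriers taken in electronic energy above the separated molecules at ωB97M-V/def2-TZVP//B3LYP-D3(BJ)/def2-SVP in the gas phase, came out 4.9 kcal/mol too large.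

What has to be known next is how far each forming bond has come at the transition state. The phenyl ring stands on C6, and the bond to ask about is C6-C5, then N2-C8. Bond orders are Wiberg bond orders in the IAO basis, at B3LYP-D3(BJ)/def2-SVP. The two members are about the same in the mean share of their change in bond order that the two forming bonds have made, the share of its change in bond order that C6-C5 has made and the share of its change in bond order that N2-C8 has made, all at the transition state.

How evenly do the two forming bonds change? The calculation finds a synchronicity of 0.88 at the transition state of the hydrogen member and a synchronicity of 0.93 at the transition state of the phenyl member. Where along the path do these saddle points stand? The transition state is early in both members. And where does the step end? The reaction energy in electronic energy between the separate, relaxed molecules of the two sides at ωB97M-V/def2-TZVP//B3LYP-D3(BJ)/def2-SVP in the gas phase for the hydrogen member, -57.3 kcal/mol, is lower than that for the phenyl member, -54.6 kcal/mol.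

One check remains: what do the barriers look like at the level of the geometries themselves? The barrier in electronic energy above the separated molecules at B3LYP-D3(BJ)/def2-SVP in the gas phase for the hydrogen member, 12.7 kcal/mol, is higher than that for the phenyl member, 8.8 kcal/mol.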